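Here is my step, `CC(=O)[N-:5][N+:9](C)=[CH2:2].CC(=O)N[CH:7]=[CH2:1]>>CC(=O)N[C@H:7]1[CH2:2][N:9](C)[N:5](C(C)=O)[CH2:1]1`: how large is its barrier, and how much does that number depend on the calculation?

Two bonds have to be made, C2-C7 and N5-C1, while C2-N9 and C7-C1 each drop to a single bond. The step drawn here, read from left to right, is a 1,3-dipolar cycloaddition of an azomethine imine to an alkene.

Take the dipole now, atom by atom. Its methylene carbon C2 is double-bonded to N9, which bears a formal positive charge and a methyl group. N9 is joined to N5, which bears a formal negative charge and an acetyl group. The other molecule is the alkene, in which C7 bears one hydrogen and the acetamido group, while C1 is a terminal methylene carbon.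

The product has a new five-membered ring, closed by the two new bonds and made up of C1, C7, C2, N9 and N5. The formal charges on N5 and N9 are gone, and C7 is now a stereocentre, bearing the acetamido group and one hydrogen within the ring.

On geometries from B3LYP-D3(BJ)/def2-SVP throughout: electronic energies in the gas phase, with barriers from the separated molecules. At B3LYP-D3(BJ)/def2-SVP this step's barrier is 8.6 kcal/mol, at B3LYP-D3(BJ)/def2-TZVP 12.5 kcal/mol: a move by +3.9 kcal/mol. In its class, 97 steps computed alike, the same change comes to +4.2 kcal/mol in the median and to between +3.5 kcal/mol and +5.0 kcal/mol in eight of ten: this step lies inside that span. For a next step of this class computed alike, add the class's median to its barrier at B3LYP-D3(BJ)/def2-SVP and allow 0.8 kcal/mol either way for the barrier at B3LYP-D3(BJ)/def2-TZVP: in the class itself that held for eight of ten or more of the steps. With nothing added this step's barrier at B3LYP-D3(BJ)/def2-SVP lies 3.9 kcal/mol from the one at B3LYP-D3(BJ)/def2-TZVP; the class's median brings it to 12.8 kcal/mol, which is 0.3 kcal/mol off: within the allowance. This step is itself among the 97 steps counted.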